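When a chain of carbon, nitrogen and sulfur meets an aldehyde, which ring can close, and how high is the barrier on each route?

Start with what the drawings hold. One partner is `C[C:6]#[N+:8][S-:5]`. In it, C6 carries a methyl group and is triply bonded to N8, which bears the formal plus charge, while S5 sits on N8 and bears the formal minus charge. The other partner is `CO[C@@H](C)[CH:1]=[O:9]`. Here C1 is the aldehyde carbon, with one hydrogen and a double bond to O9. The carbon next to C1 is a stereocentre that carries a methoxy group and a methyl group. Bonds at that stereocentre neither form nor break on any route. So the reacting ends are C6 and S5 on one side, C1 and O9 on the other, and they can pair up in two ways.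

Now the fork. Path 3 is drawn as `C[C:6]#[N+:8][S-:5].CO[C@@H](C)[CH:1]=[O:9]>>CO[C@@H](C)[C@H:1]1[S:5][N:8]=[C:6](C)[O:9]1`, and in it C6-O9 and S5-C1 form, giving `CO[C@@H](C)[C@@H]1OC(C)=NS1`. Path 1 is drawn as `C[C:6]#[N+:8][S-:5].CO[C@H](C)[CH:1]=[O:9]>>CO[C@H](C)[C@@H:1]1[C:6](C)=[N:8][S:5][O:9]1`, with the aldehyde as `CO[C@H](C)[CH:1]=[O:9]`, and in it C6-C1 and S5-O9 form, giving `CO[C@H](C)[C@H]1OSN=C1C`.

For path 2 and for path 1 alike: this way round is one of two ways in which these two partners could add; calculation alone does not settle which way such partners take in an experiment.

Path 4 makes the same two bonds as path 3 and ends at `CO[C@@H](C)[C@H:1]1[O:9][C:6](C)=[N:8][S:5]1`, with C1 drawn in the opposite configuration. Path 2 makes the same two bonds as path 1 but gives the other diastereomer; it is drawn from the aldehyde of path 3, and ends at `CO[C@@H](C)[C@H]1OSN=C1C`. The two drawn aldehydes are mirror images, and either enantiomer can take any of the paths. Each drawn product holds a five-membered ring, and in each the carbon-oxygen double bond of the aldehyde drops to a single bond and the C6-N8 triple bond drops to a double bond. Each path is drawn as one reaction step from the separate partners to the ring.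

That leaves three open questions. How far have the forming bonds come at each transition state? How high is each barrier? And what goes along with those barriers across the four paths?

Take the forming bonds path by path, in the order just used. Bond orders are Wiberg bond orders in the IAO basis, at B3LYP-D3(BJ)/def2-SVP. C6-O9 stands at 28% of its change in bond order at the transition state of path 3, and S5-C1 stands at 41% of its change in bond order. The other pairing comes next, where C6-C1 stands at 46% of its change in bond order at the transition state of path 1, and S5-O9 stands at 33% of its change in bond order. Return now to the bonds of path 3 with C1 drawn the opposite way: C6-O9 stands at 27% of its change in bond order at the transition state of path 4, and S5-C1 stands at 39% of its change in bond order. The remaining path has the pairing of path 1, and there C6-C1 stands at 46% of its change in bond order at the transition state of path 2, and S5-O9 stands at 33% of its change in bond order.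

The two bonds of a path can also be read as a pair, through the synchronicity. The optimised structures show a synchronicity of 0.80 at the transition state of path 3 and a synchronicity of 0.83 at the transition state of path 1. Beside these stand a synchronicity of 0.81 at the transition state of path 4 and a synchronicity of 0.84 at the transition state of path 2. As for the place on the path, the transition state is early in all four paths.

Now the heights. The level here is ωB97M-V/def2-TZVP//B3LYP-D3(BJ)/def2-SVP in the gas phase and the kind of energy electronic energy, save where another is named; a barrier is measured from the separated molecules. For the four routes, in rising order of the barrier in electronic energy above the separated molecules at ωB97M-V/def2-TZVP//B3LYP-D3(BJ)/def2-SVP in the gas phase: path 4, 2.3 kcal/mol, and path 3, 2.6 kcal/mol, about the same; path 2, 15.2 kcal/mol; path 1, 16.3 kcal/mol. Paths 3 and 4 share their forming bonds, and the barrier in electronic energy above the separated molecules at ωB97M-V/def2-TZVP//B3LYP-D3(BJ)/def2-SVP in the gas phase of path 3 and that of path 4 lie 0.3 kcal/mol apart, which counts as about the same. Path 4 and path 3 lie too close to name a winner.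

Next, set path 4 beside the two paths that form C6-C1. Against path 2, the barrier in electronic energy above the separated molecules at ωB97M-V/def2-TZVP//B3LYP-D3(BJ)/def2-SVP in the gas phase of path 4 lies 12.9 kcal/mol below that of path 2. Against path 1, the barrier in electronic energy above the separated molecules at ωB97M-V/def2-TZVP//B3LYP-D3(BJ)/def2-SVP in the gas phase of path 1 lies 14.0 kcal/mol above that of path 4.

Return to the forming bonds, this time as an average for each path. The two forming bonds have made 34% of their change in bond order on average at the transition state of path 3, and the two forming bonds have made 39% of their change in bond order on average at the transition state of path 1. For the remaining two, the two forming bonds have made 33% of their change in bond order on average at the transition state of path 4, and the two forming bonds have made 40% of their change in bond order on average at the transition state of path 2.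

Does that mean share go along with the barrier?

Among the four paths, in every pair that differs in both, the lower barrier in electronic energy above the separated molecules at ωB97M-V/def2-TZVP//B3LYP-D3(BJ)/def2-SVP in the gas phase goes with the smaller mean share of their change in bond order that the two forming bonds have made at the transition state; in two further pairs the barrier differs though that share does not.

Now the reaction energies. Comparing the separate partners with each ring, in rising order of the reaction energy in electronic energy between the separate, relaxed molecules of the two sides at ωB97M-V/def2-TZVP//B3LYP-D3(BJ)/def2-SVP in the gas phase: path 3, -43.0 kcal/mol, and path 4, -42.5 kcal/mol, about the same; path 2, -27.4 kcal/mol, and path 1, -27.3 kcal/mol, about the same.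

Does the reaction energy go along with the barrier here?

Among the four paths, in every pair that differs in both, the lower barrier in electronic energy above the separated molecules at ωB97M-V/def2-TZVP//B3LYP-D3(BJ)/def2-SVP in the gas phase goes with the lower reaction energy between the separate, relaxed molecules of the two sides; in one further pair the barrier differs though the reaction energy does not.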